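`COC(=O)c1ccc([C:9]2=[CH:3][C:4](=O)[C@@H:6]2C)cc1>>COC(=O)c1ccc(/[C:9]([CH:3]=[C:4]=O)=[CH:6]\C)cc1`

`CO[C:9]1=[CH:3][C:4](=O)[C@H:6]1C>>CO/[C:9]([CH:3]=[C:4]=O)=[CH:6]\C`

The two reactions shown share their class: either one, taken from left to right as drawn, is an electrocyclic ring opening of a cyclobutenone to a vinylketene.

Both the 4-(methoxycarbonyl)phenyl member and the methoxy member are built on one carbon framework, labelled C3, C4, C6 and C9, with a carbonyl oxygen on C4 and a methyl group on C6. The left-hand side of each reaction is a four-membered ring holding a ketone carbonyl and one carbon-carbon double bond. Within that ring, C9 is double-bonded to C3, C3 is joined to C4, C4 to C6, and C6 back to C9. The right-hand side of each reaction is an open chain.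

The bond changes are alike in both members. C4-C6 breaks, and the ring is gone. C4-C3 rises to a double bond, which gives C3, C4 and the oxygen the two adjacent double bonds of a ketene. C9-C6 rises to a double bond. C3-C9 drops to a single bond. Every bond on the right-hand side links atoms already bonded on the left.

The one group that is changed sits on C9 on both sides. In the 4-(methoxycarbonyl)phenyl member it is a benzene ring with a methyl ester at the para position, joined to C9 through a ring carbon. In the methoxy member it is a methoxy group, joined to C9 through its oxygen. Either way, the group stands directly on an atom whose bonds change, and C9 is bonded to C6, one end of the broken bond.

The same structures, those optimised in the gas phase, are used in both media; a difference of 1.0 kcal/mol or less is too close to call; above that, the lower reaction energy is the more negative or less positive one; only the medium changes; the reaction energies stay electronic and at B3LYP-D3(BJ)/def2-SVP; both reaction energies are defined alike: the difference between the reactant and the product, each at its lowest located minimum, with the left-hand side subtracted.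

In the gas phase, 0.4 kcal/mol is computed as the reaction energy of the 4-(methoxycarbonyl)phenyl member, 5.1 kcal/mol as that of the methoxy member, so that the 4-(methoxycarbonyl)phenyl member lies 4.7 kcal/mol lower.

The 4-(methoxycarbonyl)phenyl member's reaction energy in a conductor-like polarizable continuum model of toluene amounts to 1.7 kcal/mol, the methoxy member's to 6.8 kcal/mol; the difference comes to 5.1 kcal/mol, and the lower value belongs to the 4-(methoxycarbonyl)phenyl member.

On paper, the methoxy member's reaction forwards and the 4-(methoxycarbonyl)phenyl member's backwards add up to an exchange, whose energy is the methoxy member's reaction energy less the 4-(methoxycarbonyl)phenyl member's.

The step from the gas phase to the conductor-like model of toluene changes the reaction energy of the 4-(methoxycarbonyl)phenyl member by +1.3 kcal/mol and that of the methoxy member by +1.7 kcal/mol: the difference goes from +4.7 kcal/mol to +5.1 kcal/mol, a change of 0.4 kcal/mol.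

The count for this class covers 275 pairs built from 256 reactions: the median sizes are 1.0 kcal/mol for the shift of a reaction energy and 0.3 kcal/mol for the change of a difference; in eight pairs out of ten the change stays at 0.5 kcal/mol or less; ranking is possible in the gas phase for 198 pairs: in the conductor-like model of toluene the ranking comes out the same in 188, opposite in none, too close to call in 10; this pair was itself counted.

For one more pair from the class, take the difference as it stands in the gas phase and use that value in the conductor-like model of toluene: eight pairs out of ten stay within 0.5 kcal/mol; the ranking is kept in 188 of 198 ranked pairs; one reaction energy alone shifts by 1.0 kcal/mol in the median, at least double the 0.3 kcal/mol of a difference; what is measured is the change of medium, not the error of the continuum model.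

This pair's own difference changes by 0.4 kcal/mol between the two settings, within the rule's 0.5 kcal/mol; and the 4-(methoxycarbonyl)phenyl member keeps the lower reaction energy from the gas phase to the conductor-like model of toluene.

How often such an estimate holds was counted on some computed cases of the class; for further cases it may hold less often.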